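`CCC[S@@:3](=[O:9])[S:5][CH3:2]`

S3 carries a propyl group and a doubly bonded oxygen, O9, and it is also bonded to S5, which carries a methyl group with C2 as its carbon; H2 is one of the three hydrogens on C2: `CCC[S@@:3](=[O:9])[S:5][CH3:2]>>CCC[S:3][OH:9].[S:5]=[CH2:2]`. The step drawn here, read from left to right, is a syn elimination of a thiosulfinate over five centres, giving a thiocarbonyl compound and a sulfenic acid. H2 passes from C2 to O9: the H2-C2 bond breaks and the H2-O9 bond forms. The S5-S3 bond breaks as well, so one molecule gives two. S3-O9 drops to a single bond, and C2-S5 rises to a double bond. At the saddle point the reacting atoms form a ring of five atoms. In the sulfenic acid, S3 bears the propyl group and O9, and O9 bears the former H2. In the thiocarbonyl compound, C2 bears two hydrogens. S3 is drawn with a defined configuration in the reactant and with none in the sulfenic acid. A barrier is counted from the reactant at its lowest located minimum; the structures are the gas-phase ones throughout, and a solvent model is laid on them in single-point calculations; all barriers rest on electronic energies from B3LYP-D3(BJ)/def2-SVP. This step's barrier stands at 18.9 kcal/mol in a conductor-like polarizable continuum model of acetonitrile and at 18.3 kcal/mol in the SMD (solvation model based on density) continuum model of acetonitrile; that makes a shift of -0.6 kcal/mol. Taking the 89 counted steps of the class together, the barrier shifts by a median of -0.5 kcal/mol, in eight of ten steps by -0.7 kcal/mol to -0.3 kcal/mol; this step belongs to those counted and lies within that span. If a further step of this class is in question, take 0.5 kcal/mol off its barrier in the conductor-like model of acetonitrile to estimate the one in the SMD model of acetonitrile; that estimate has a margin of 0.2 kcal/mol, the span's greatest distance from the median; that margin is on the change of model alone. Carried out on this step, the rule gives 18.9 kcal/mol less 0.5 kcal/mol, that is 18.4 kcal/mol, while the SMD model of acetonitrile gives 18.3 kcal/mol; the gap, 0.1 kcal/mol, lies inside the margin; had nothing been taken off, 0.6 kcal/mol would lie between the two. A basis as small as def2-SVP describes oxidised sulfur poorly. On the same geometries the more reliable ωB97M-V/def2-TZVP puts this step's gas-phase barrier 10.1 kcal/mol higher than B3LYP-D3(BJ)/def2-SVP does.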